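Take the reaction as drawn, and look at the groups on and next to its reacting atoms: `c1cncc([C:4]([CH:10]=[C:6]=[O:8])=[O:3])c1.C[C:5](C(F)(F)F)=[O:9]>>C[C@:5]1(C(F)(F)F)[O:3][C:4](c2cccnc2)=[CH:10][C:6](=[O:8])[O:9]1`. As drawn, from left to right, this step is a [4+2] cycloaddition of an alpha-oxoketene with a carbonyl compound to a 1,3-dioxin-4-one.

What do you see on the left? One molecule, `[O:8]=[C:6]=[CH:10][C:4](=[O:3])c1cccnc1`, is the alpha-oxoketene. Its C4 is a ketone carbon, double-bonded to O3 and carrying a pyridine ring; one ring carbon stands between the ring nitrogen and the carbon that bears C4. C4 is also joined to C10, a carbon with one hydrogen, and C10 is double-bonded to C6, the ketene carbon, which holds O8 by a double bond as well. The partner, `C[C:5](=[O:9])C(F)(F)F`, is a ketone: its carbonyl carbon C5, double-bonded to O9, carries a methyl group and a trifluoromethyl group.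

And on the right? The product, `C[C@@:5]1(C(F)(F)F)[O:9][C:6](=[O:8])[CH:10]=[C:4](c2cccnc2)[O:3]1`, is a six-membered ring of C5, O3, C4, C10, C6 and O9. Which bonds are new? Two: O3-C5 forms and C6-O9 forms, and these join the two molecules. Which bonds are gone? Neither side loses a link between atoms, but O3-C4 drops to a single bond, C10-C6 drops to a single bond and C5-O9 drops to a single bond, while C4-C10 rises to a double bond. What sits at the reacting atoms in the product? C5 holds the methyl group, the trifluoromethyl group, O3 and O9: four different neighbours, and the drawing gives this centre one configuration. C6 is the carbonyl carbon of a cyclic ester, with O8 outside the ring.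

One set of geometries, optimised at B3LYP-D3(BJ)/def2-SVP, serves both levels; electronic energies in the gas phase are used throughout; reaction energies are differences between the separate, relaxed molecules of the two sides. At M06-2X/def2-TZVP this step's reaction energy is -31.9 kcal/mol; at ωB97M-V/def2-TZVP it is -30.0 kcal/mol: a shift of +1.9 kcal/mol. In this class, with 473 steps counted, the shift has a median of +1.9 kcal/mol, eight of ten from +1.2 kcal/mol to +2.5 kcal/mol; this step, one of those counted, lies inside that span. As to a further step of the class, its reaction energy at M06-2X/def2-TZVP plus 1.9 kcal/mol stands for the one at ωB97M-V/def2-TZVP, with a margin of 0.7 kcal/mol (how far that span reaches from its median); the margin tells how well the one level can stand in for the other in this class, not how accurate either is. On this step -31.9 kcal/mol plus 1.9 kcal/mol gives -30.0 kcal/mol, which is the value computed at ωB97M-V/def2-TZVP to the tenth.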